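`C[Se@@:3]([CH2:2][C:4](c1ncco1)=[CH2:6])=[O:8]`

Exam question: what does replacing the oxazol-2-yl group on C4 by a trimethylsilyl group do to the barrier of this shift of the allyl group from selenium to oxygen?

As drawn, the oxazol-2-yl member runs `C[Se@@:3]([CH2:2][C:4](c1ncco1)=[CH2:6])=[O:8]>>C[Se:3][O:8][CH2:6][C:4](c1ncco1)=[CH2:2]`. Selenium Se3 carries a methyl group and the oxygen O8, and it is bonded to the methylene carbon C2. C2 is joined to C4, and C4 bears the double bond to the methylene end C6. The oxazol-2-yl ring sits on C4, and in the other member, `C[Si](C)(C)[C:4](=[CH2:6])[CH2:2][Se@@:3](C)=[O:8]`, a trimethylsilyl group stands on that same carbon. In the step C6-O8 forms and C2-Se3 breaks, while C4-C2 rises to a double bond and C6-C4 and Se3-O8 each drop to a single bond. The reacting atoms form a ring of five atoms at the transition state. The varied group stands next to C2 and C6, the carbons where a bond breaks and a bond forms, and it stands on neither.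

The forecaster reasoned that the oxazol-2-yl ring would conjugate with the double bond in the reactant and would have to give part of that up on the way. It expected the trimethylsilyl group to have no such conjugation to lose. The forecaster argued that the carbon-silicon bonds would donate into an electron-deficient allyl fragment at the transition state. The breaking bond at C2 would lie beta to silicon, the position expected to suit such donation best. The silyl group should also bring the oxygen nearer to C6 in the reactant. The forecaster concluded that the trimethylsilyl member would have the lower barrier, and that the position of the group on C4 would keep the gap within bounds.

Barriers are counted from the reactant at its lowest located minimum; unless something else is named they are given in electronic energy, in the gas phase, at ωB97M-V/def2-TZVP//B3LYP-D3(BJ)/def2-SVP. The blind forecast that the trimethylsilyl member would have the lower barrier does not hold: the barrier in electronic energy above the reactant at its lowest located minimum at ωB97M-V/def2-TZVP//B3LYP-D3(BJ)/def2-SVP in the gas phase for the trimethylsilyl member, 19.0 kcal/mol, is higher than that for the oxazol-2-yl member, 16.4 kcal/mol. Concerning the size of the gap, the blind forecast of 2.0 kcal/mol for the gap by which the trimethylsilyl member would lie below the other, both barriers taken in electronic energy above the reactant at its lowest located minimum at ωB97M-V/def2-TZVP//B3LYP-D3(BJ)/def2-SVP in the gas phase, came out 4.6 kcal/mol too large. From one member to the other, the barrier in electronic energy above the reactant at its lowest located minimum at ωB97M-V/def2-TZVP//B3LYP-D3(BJ)/def2-SVP in the gas phase of the trimethylsilyl member lies 2.6 kcal/mol above that of the oxazol-2-yl member.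

The transition states come next, starting with the breaking bond. C2-Se3 at the transition state of the trimethylsilyl member, 2.48 Å, is longer than that bond at the transition state of the oxazol-2-yl member, 2.41 Å. At the forming bond, C6-O8 at the transition state of the oxazol-2-yl member, 2.04 Å, is shorter than that bond at the transition state of the trimethylsilyl member, 2.12 Å. Bond orders are Wiberg bond orders in the IAO basis, at B3LYP-D3(BJ)/def2-SVP. As for how far the two bonds have come, the mean share of their change in bond order that the two forming and breaking bonds have made at the transition state of the oxazol-2-yl member, 39%, and that at the transition state of the trimethylsilyl member, 40%, are about the same. On how evenly they change, the synchronicity at the transition state of the oxazol-2-yl member, 0.95, is larger than that at the transition state of the trimethylsilyl member, 0.83. C2-Se3 and C6-O8 are about equally far along at the transition state of the oxazol-2-yl member. On the position along the path, the transition state of the oxazol-2-yl member is early, and the transition state of the trimethylsilyl member is central. Where the step ends, the reaction energy in electronic energy between the separate, relaxed molecules of the two sides at ωB97M-V/def2-TZVP//B3LYP-D3(BJ)/def2-SVP in the gas phase for the oxazol-2-yl member, -12.0 kcal/mol, and that for the trimethylsilyl member, -12.8 kcal/mol, are about the same. For comparison, the barrier in electronic energy above the reactant at its lowest located minimum at B3LYP-D3(BJ)/def2-SVP in the gas phase for the trimethylsilyl member, 13.0 kcal/mol, is higher than that for the oxazol-2-yl member, 9.2 kcal/mol.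

Does the C2-Se3 distance at the transition state go along with the barrier?

In this pair the lower barrier in electronic energy above the reactant at its lowest located minimum at ωB97M-V/def2-TZVP//B3LYP-D3(BJ)/def2-SVP in the gas phase goes with the shorter C2-Se3 distance at the transition state.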